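`O=c1o[cH:9][cH:3][cH:5][cH:8]1.C/[CH:7]=[CH:2]/C(F)(F)F>>C[C@@H:7]1[C@@H:9]2OC(=O)[C@@H:8]([CH:5]=[CH:3]2)[C@H:2]1C(F)(F)F`

`O=c1o[cH:9][cH:3][cH:5][cH:8]1.C/[CH:2]=[CH:7]/C>>C[C@@H:2]1[C@H:8]2C(=O)O[C@H:9]([CH:3]=[CH:5]2)[C@H:7]1C`

The two reactions drawn here belong to one class: read from left to right, each is a Diels-Alder reaction of a 2-pyrone with an alkene.

One change separates the two structures: C2 of the alkene carries a trifluoromethyl group in the trifluoromethyl member and a methyl group in the methyl member. Note for later: this group sits directly on a reacting atom, and C2 gains a bond. The rest of the alkene is the same in both members: C7, the other double-bond carbon, bears a methyl group and one hydrogen.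

The pyrone is also the same in both. It is a six-membered ring of five carbons and one oxygen, with a carbonyl group on a carbon next to the ring oxygen. C9 is bonded to the ring oxygen, C8 is bonded to the carbonyl carbon, and C3 and C5 lie between them. These four carbons make up the diene.

Bond changes, same for both members: C8-C2 forms, C9-C7 forms, and no bond breaks. C3-C9 drops to a single bond, C8-C5 drops to a single bond, C2-C7 drops to a single bond, and C5-C3 rises to a double bond.

Each product is a bicyclic lactone. C8 and C9 are its bridgeheads, linked by three bridges of two atoms each: C2 and C7, then C5 and C3, then the carbonyl carbon and the ring oxygen.

Two barriers that lie 1.0 kcal/mol or less apart count as too close to call; all barriers here are electronic energies from one level, B3LYP-D3(BJ)/def2-SVP; the zero of both barriers is the separated molecules; the energies in both media rest on the geometries optimised in the gas phase.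

In the gas phase the calculation gives 16.7 kcal/mol for the trifluoromethyl member and 17.9 kcal/mol for the methyl member; the gap is 1.2 kcal/mol, and the lower barrier is the trifluoromethyl member's.

The trifluoromethyl member comes to a barrier of 17.9 kcal/mol in a conductor-like polarizable continuum model of acetonitrile, the methyl member to one of 18.0 kcal/mol; at 0.1 kcal/mol apart the two are too close to call.

Between the gas phase and the conductor-like model of acetonitrile the two barriers move by +1.2 kcal/mol (the trifluoromethyl member) and +0.1 kcal/mol (the methyl member); the methyl member's barrier less the trifluoromethyl member's makes a gap of +1.2 kcal/mol before the change and of +0.1 kcal/mol after, a move of 1.1 kcal/mol.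

Over 178 counted pairs, made of 125 reactions of this class, by size, the median move is 0.6 kcal/mol for a barrier and 0.7 kcal/mol for a gap, and eight gaps of ten move by 1.2 kcal/mol or less; among the 128 pairs with a called gap in the gas phase the order is the same in the conductor-like model of acetonitrile for 111, the other way round for none and too close to call for 17; this pair is among those counted.

For a further pair of this class, take the gap in the gas phase as the estimate of the gap in the conductor-like model of acetonitrile, usually to within 1.2 kcal/mol; the barriers themselves move no further in this class: 0.6 kcal/mol in the median against 0.7 kcal/mol; none of these numbers says how accurate the continuum model is.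

The gap of this pair moves by 1.1 kcal/mol, which lies within the 1.2 kcal/mol that covers eight cases of ten; the pair's order, called in the gas phase, comes too close to call in the conductor-like model of acetonitrile.

How often such an estimate holds was counted on some computed cases of the class; for further cases it may hold less often.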